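`CCCc1ccc(/[C:2]([N:6]=[N+:4]=[N-:7])=[N:1]\C)cc1`

C2 carries a phenyl ring with a propyl group in the para position, and N1 carries a methyl group: `CCCc1ccc(/[C:2]([N:6]=[N+:4]=[N-:7])=[N:1]\C)cc1>>CCCc1ccc(-[c:2]2[n:6][n:4][n:7][n:1]2C)cc1`. C2 also holds the azide chain, running N6, N4, N7, and C2 is double bonded to N1. One bond forms: N1-N7. The product has a five-membered ring of one carbon and four nitrogens. As drawn, from left to right, this step is an azide-tetrazole ring closure.

The forecaster reasoned that the lone pair on N1 would attack the azide end at N7. It thought the methyl group would make N1 a better donor. The forecaster assumed that the aryl group would raise that donor power slightly. Bending the azide chain into the ring should be the main cost of the climb. The forecaster expected a direct closure with no isomerization needed. Beyond the saddle point it expected a favourable reaction energy. The forecaster argued that the open form would give up its azide delocalisation and a carbon-nitrogen double bond. It argued that the ring would pay this back with a new nitrogen-nitrogen bond and cyclic delocalisation. The conjugating aryl group should add a little.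

I commit to a convention before I quote any energy. Unless something else is named, an energy here is an electronic energy at ωB97M-V/def2-TZVP on geometries from B3LYP-D3(BJ)/def2-SVP in the gas phase, and a barrier is counted from the reactant at its lowest located minimum.

The bare electronic climb comes first. The closure has a barrier in electronic energy above the reactant at its lowest located minimum at ωB97M-V/def2-TZVP//B3LYP-D3(BJ)/def2-SVP in the gas phase that comes to 13.8 kcal/mol. The blind forecast of 22.0 kcal/mol for the barrier in electronic energy above the reactant at its lowest located minimum at ωB97M-V/def2-TZVP//B3LYP-D3(BJ)/def2-SVP in the gas phase was 8.2 kcal/mol too high.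

Now I add the zero-point term. That gives a barrier in electronic energy with zero-point energy above the reactant at its lowest located minimum at ωB97M-V/def2-TZVP//B3LYP-D3(BJ)/def2-SVP in the gas phase that comes to 13.4 kcal/mol. I take the next kind of energy. Here I find a barrier in enthalpy above the reactant at its lowest located minimum at ωB97M-V/def2-TZVP//B3LYP-D3(BJ)/def2-SVP in the gas phase that comes to 12.8 kcal/mol. Then I go one kind further. The closure shows a barrier in free energy (harmonic, 1 atm) above the reactant at its lowest located minimum at ωB97M-V/def2-TZVP//B3LYP-D3(BJ)/def2-SVP in the gas phase that comes to 14.1 kcal/mol. I change the treatment of the low modes. Next comes a barrier in free energy (low modes after Grimme, 1 atm) above the reactant at its lowest located minimum at ωB97M-V/def2-TZVP//B3LYP-D3(BJ)/def2-SVP in the gas phase that comes to 13.9 kcal/mol.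

The standard state is the reference to which a free energy refers: a fixed pressure for a gas, a fixed concentration for a dissolved species. I switch it now. I note a barrier in free energy (harmonic, 1 M) above the reactant at its lowest located minimum at ωB97M-V/def2-TZVP//B3LYP-D3(BJ)/def2-SVP in the gas phase that comes to 14.1 kcal/mol. Alongside it stands a barrier in free energy (low modes after Grimme, 1 M) above the reactant at its lowest located minimum at ωB97M-V/def2-TZVP//B3LYP-D3(BJ)/def2-SVP in the gas phase that comes to 13.9 kcal/mol.

The zero of the count is my last question on the climb. The reactant end of the path is a minimum of its own. That zero gives a barrier in electronic energy above the minimum at the reactant end of the path at ωB97M-V/def2-TZVP//B3LYP-D3(BJ)/def2-SVP in the gas phase that comes to 13.8 kcal/mol.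

Where does the closure lead? It ends at `CCCc1ccc(-c2nnnn2C)cc1`, with a reaction energy of -23.6 kcal/mol in electronic energy between the minima at the two ends of the path at ωB97M-V/def2-TZVP//B3LYP-D3(BJ)/def2-SVP in the gas phase. Beside it I set a reaction energy of -18.2 kcal/mol in electronic energy between the minima at the two ends of the path at B3LYP-D3(BJ)/def2-SVP in the gas phase. I also write down a reaction energy of -23.6 kcal/mol in electronic energy between the separate, relaxed molecules of the two sides at ωB97M-V/def2-TZVP//B3LYP-D3(BJ)/def2-SVP in the gas phase. The blind forecast of -12.0 kcal/mol for the reaction energy in electronic energy between the separate, relaxed molecules of the two sides at ωB97M-V/def2-TZVP//B3LYP-D3(BJ)/def2-SVP in the gas phase was 11.6 kcal/mol too high.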